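Note to self on this step: the forecaster had the drawn structures and the list of changing bonds to go on, and it saw no energy, no distance and no bond order from the calculation.

The step as drawn is `[H]/N=[C:4](/[CH3:3])[C:2](C)(C)[N:5]=O>>C[C:2](C)=[C:4]=N.O=[N:5][CH3:3]`.

Read the reactant `[H]/N=[C:4](/[CH3:3])[C:2](C)(C)[N:5]=O` from the left. The imine nitrogen carries a hydrogen and is double-bonded to C4. C4 carries the methyl carbon C3 and is joined to C2. C2 carries two methyl groups of its own and the nitroso nitrogen N5, whose oxygen is double-bonded to it. On the left C3 and N5 are not bonded: the chain runs C3, C4, C2, N5. On the right stand two fragments: `C[C:2](C)=[C:4]=N`, where C2 and C4 are doubly bonded and C4 holds the imine nitrogen, and `[CH3:3][N:5]=O`, where C3 sits on N5. That makes one bond that forms and two that break: C3-N5 forms, C3-C4 breaks, C2-N5 breaks. C2-C4 rises to a double bond in the same step. C3, C4, C2 and N5 are the reacting atoms, and they form a ring of four atoms at the transition state.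

The forecaster pictured a methyl shift from C4 to N5 coupled to the loss of C2-N5. It reasoned that a methyl group would migrate poorly, since the carbon would have to pass through a roughly trigonal arrangement with both partners at long distance. It argued that the methyl carbon would bring no lone pair to help. The forecaster judged the nitroso nitrogen a weak nucleophile toward carbon, and it expected little assistance from the forming bond. It concluded that these points should govern the barrier, and it guessed a figure for that barrier. For the geometry the forecaster expected C3 to stand roughly midway between C4 and N5 with a partial bond to each. The forecaster reasoned that C2-N5 would stretch to a length like that of C3-N5, since its cleavage should go along with the shift and keep N5 able to accept the methyl. It concluded that bond breaking and bond forming would be roughly balanced, and it expected the transition state to sit centrally along the path.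

Now the energies. The level is ωB97M-V/def2-TZVP//B3LYP-D3(BJ)/def2-SVP in the gas phase and the energies are given in electronic energy, unless something else is named; a barrier is counted from the minimum at the reactant end of the path. The balance of the whole step is a 29.2 kcal/mol reaction energy in electronic energy between the minima at the two ends of the path at ωB97M-V/def2-TZVP//B3LYP-D3(BJ)/def2-SVP in the gas phase. The climb comes out as an 82.0 kcal/mol barrier in electronic energy above the minimum at the reactant end of the path at ωB97M-V/def2-TZVP//B3LYP-D3(BJ)/def2-SVP in the gas phase. The blind forecast of 58.0 kcal/mol for the barrier in electronic energy above the minimum at the reactant end of the path at ωB97M-V/def2-TZVP//B3LYP-D3(BJ)/def2-SVP in the gas phase came out 24.0 kcal/mol too low.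

On to the geometry of the saddle point, taking the new bond to start with. The yardstick is C3-N5 measuring 1.47 Å at the product end of the path, and the optimised structure has C3-N5 measuring 1.99 Å at the transition state. The forecast of 2.10 Å for C3-N5 came out 0.11 Å too long, which counts as a hit. On the side of C2 the calculation has C2-N5 measuring 1.53 Å at the reactant end of the path, and the saddle point shows C2-N5 measuring 1.77 Å at the transition state. The forecast of 2.05 Å for C2-N5 came out 0.28 Å too long. That leaves the third bond on the list, with C3-C4 measuring 1.51 Å at the reactant end of the path and C3-C4 measuring 2.23 Å at the transition state.

Next question: how far has each bond come? Charges are IAO charges and bond orders are Wiberg bond orders in the IAO basis, at B3LYP-D3(BJ)/def2-SVP. The saddle point carries a C3-N5 bond order of 0.50 at the transition state, a C3-C4 bond order of 0.31 and a C2-N5 bond order of 0.62. Between the two carbons of the new cumulated unit the calculation shows a C2-C4 bond order of 1.16. The charges on the atoms of the new bond come next, with -0.41 e on C3 at the reactant end of the path and -0.43 e on C3 at the transition state. On the other atom the pair is 0.07 e on N5 at the reactant end of the path and 0.09 e on N5 at the transition state.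

Turning to the share of each change, C3-N5 has made 48% of its change in bond order. C3-C4 has made 70% of its change in bond order, and C2-N5 has made 33% of its change in bond order. Around N5, at the transition state, C2-N5 is less advanced than C3-N5, and along the path C2-N5 lags behind C3-C4. Along the path the bonds change in one stage, with a synchronicity of 0.81 at the transition state. On average the three forming and breaking bonds stand at 50% of their change in bond order at the transition state. The blind forecast that the transition state would be central holds: the transition state is central.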